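`[Pd+:4](<-[P:1](C(C)(C)C)(C(C)(C)C)C(C)(C)C)([c:6]1[nH]c(cc1CCCc1ccccc1)-c1nccc2c1nc(N)[nH]2)<-[OH:3][B-:2](O)([c:5]1cccs1)O`

The thienyl ring is bound to B2 through C5, and the pyrrole ring is bound to Pd4 through C6. The step is drawn here. `[Pd+:4](<-[P:1](C(C)(C)C)(C(C)(C)C)C(C)(C)C)([c:6]1[nH]c(cc1CCCc1ccccc1)-c1nccc2c1nc(N)[nH]2)<-[OH:3][B-:2](O)([c:5]1cccs1)O>>[Pd:4](<-[P:1](C(C)(C)C)(C(C)(C)C)C(C)(C)C)([c:5]1sccc1)(<-[OH:3][B:2](O)O)[c:6]1c(CCCc2ccccc2)cc(-c2nccc3c2nc([nH]3)N)[nH]1` What happens here is a transmetalation from boron to palladium. The phosphine is tri-tert-butylphosphine, bound through P1. A neural network potential named OrbMol v2 gave the energies and structures. At the start, Pd4 bears a positive charge and B2 a negative charge, and B2 carries C5 and three oxygens. O3 is one of these oxygens, a hydroxyl group that gives both electrons to Pd4. The drawing leaves it out, but C5 bridges B2 and Pd4 from the start. At the end, Pd4 carries P1, O3, C5 and C6, and B2 holds its three oxygens as a neutral boric acid.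

The forecaster read palladium as a cationic, T-shaped centre, with the thienyl ipso carbon C5 already leaning into the open site opposite P1. The anionic boron, in the forecaster's view, held C5 by a polarised and weak bond, and the electron-rich thienyl ring offered a nucleophilic carbon that was easy to transfer. The step looked like an intramolecular electrophilic attack of palladium on that carbon through a compact ring of Pd4, O3, B2 and C5, with the oxygen bridge holding everything in place. The main costs were taken to be tilting the thienyl ring, pyramidalising C5 and some strain from the tert-butyl groups, and the forecaster settled on a low barrier. The collapse of charge separation and a strong new bond from palladium to carbon promised a clearly downhill step, tempered by the gain already held in the starting contact and by weak donation from O3 in the product. At the saddle point the forecaster placed the forming bond as nearly developed, reasoning that palladium engaged early, and the breaking bond as stretched.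

The potential approximates ωB97M-V/def2-TZVPD. The bond Pd4-C5 is completed, and C5-B2 is lost. Pd4-C5 goes from 2.35 Å through 2.13 Å in the transition state to 2.02 Å. In the first minimum C5-B2 is 1.65 Å, at the saddle point 1.98 Å. Around Pd4, C5 faces P1 and O3 faces C6 at the saddle. The angle Pd4-C5-B2 is 86° in the first minimum and 79° in the transition structure. B2-O3 stands at 1.46 Å at the saddle, against 1.54 Å in the first minimum and 1.40 Å in the second minimum. The total of the angles between the oxygens at B2 reads 343° at the saddle, against 331° in the first minimum and 360° in the second minimum. Pd4-C6 stays at 1.96 Å throughout. Gas-phase electronic energy is meant, counted from the first minimum. The step crosses a saddle point 9.0 kcal/mol above the start. A single starting conformer lies behind the barrier. Counted from the start, the final form is 2.3 kcal/mol lower. The same saddle point also gives a barrier of 11.3 kcal/mol for the way back.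

The forecast is now judged point by point. The guess of 9.0 kcal/mol for the barrier met the computed value. The guess of -15.0 kcal/mol for end minus start came out 12.7 kcal/mol too low. The guess of 2.22 Å for the forming bond at the saddle point was 0.09 Å too long. The guess of 1.90 Å for the breaking bond at the saddle point lay 0.08 Å too short. The remaining steps of the cycle were left out.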